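Start with the bonds in `O=[C:5]=[CH:9]Br.C1CO[CH:1]=[CH:2]C1>>O=[C:5]1[C@@H:9](Br)[C@@H:2]2CCCO[C@H:1]12`: C9-C2 and C5-C1 have to be made, while the double bonds C9-C5 and C1-C2 each have to give way to a single bond. The step drawn here, read from left to right, is a [2+2] cycloaddition of a ketene with an alkene to a cyclobutanone.

What are the two molecules? Take the ketene. Its carbon chain is just two atoms long: C5 carries a double bond to oxygen and a double bond to C9, and nothing else. C9 bears one bromine and one hydrogen.

And the alkene? It is a six-membered ring of five carbons and one oxygen, with a single double bond in it, the one between C1 and C2. C1 bears the ring oxygen and one hydrogen. C2 bears one hydrogen and a ring methylene group. Three methylene groups in a row link C2 back to the ring oxygen.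

Which end of the ketene meets which end of the alkene? As drawn, C5, the carbon with the carbonyl oxygen, joins C1, the carbon with the ring oxygen. C9, the carbon with the bromine, joins C2.

What is new in the product? A four-membered ring of C5, C9, C2 and C1 now shares the C1-C2 edge with the six-membered ring. C5 is a ketone carbon in that new ring and keeps its double bond to oxygen. C9 keeps its bromine and its hydrogen. The drawing marks three stereocentres, at C9, C2 and C1.

Electronic energies in the gas phase, barriers from the separated molecules; both levels on geometries from B3LYP-D3(BJ)/def2-SVP. 28.5 kcal/mol at B3LYP/def2-SVP, 21.8 kcal/mol at B3LYP-D3(BJ)/def2-SVP: this step's barrier moves by -6.7 kcal/mol between the two. In its class, 86 steps computed alike, the same change comes to -6.1 kcal/mol in the median and to between -7.0 kcal/mol and -5.3 kcal/mol in eight of ten: this step lies inside that span. For a next step of this class computed alike: add the class's median to the barrier at B3LYP/def2-SVP and allow for 0.9 kcal/mol: so near the sum came to the barrier at B3LYP-D3(BJ)/def2-SVP in eight of ten or more of these steps. This step's own sum, 22.4 kcal/mol, misses its barrier at B3LYP-D3(BJ)/def2-SVP by 0.6 kcal/mol: within the allowance.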